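`C#[C:7][C@H:4](N)[C@@H:8](N)[C:5](=O)O`

I start with the ring in which the bonds change. At the saddle point the reacting atoms C4, C8, C5 and C7 form a ring of four atoms. I want to see how that ring comes out of the drawn molecule.

The reactant is `C#[C:7][C@H:4](N)[C@@H:8](N)[C:5](=O)O`. I read it along the chain. C7 is the inner carbon of the ethynyl group, and it is bonded to C4. C4 carries an amino group and is bonded to C8. C8 carries the second amino group and is bonded to C5. C5 is the carbon of the carboxylic acid group. So the chain runs C7, C4, C8, C5, and its two ends are not yet joined.

Now the products, `N/[CH:4]=[CH:8]/N` and `C#[C:7][C:5](=O)O`. In the acid, C7 is bonded to C5. That is the new bond: C5-C7 forms. The two outer links of the chain go. C4-C7 breaks. C8-C5 breaks. What is left of the middle is the diamine, and there C8-C4 rises to a double bond. I commit to that bookkeeping: one bond forms, two break, one gains in order, all in the same step. The whole change is `C#[C:7][C@H:4](N)[C@@H:8](N)[C:5](=O)O>>N/[CH:4]=[CH:8]/N.C#[C:7][C:5](=O)O`.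

The saddle point and the minima on both sides of it were optimised at B3LYP-D3(BJ)/def2-SVP. Every other level is a single point on those geometries. Now I need an energy, and I fix my convention: unless something else is named, an energy here is an electronic energy at B3LYP-D3(BJ)/def2-SVP in the gas phase, and a barrier is counted from the minimum at the reactant end of the path.

How high is the barrier at the geometry's own level? What does each of the other levels give for it? By how much does each of them differ from the starting level, and in which direction?

I take the barriers in a row, one level after another: on the geometries optimised at B3LYP-D3(BJ)/def2-SVP, the saddle point's and those of the minima on both sides, the barrier in electronic energy above the minimum at the reactant end of the path in the gas phase comes to 67.8 kcal/mol at B3LYP-D3(BJ)/def2-SVP, 68.4 kcal/mol at B3LYP/def2-SVP, 70.4 kcal/mol at M06-2X/def2-TZVP and 69.2 kcal/mol at ωB97M-V/def2-TZVP.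

Next the reaction energies, same order. At the geometry's own level I find a reaction energy of 21.5 kcal/mol in electronic energy between the minima at the two ends of the path at B3LYP-D3(BJ)/def2-SVP in the gas phase. With the dispersion term left off, the calculation has a reaction energy of 20.4 kcal/mol in electronic energy between the minima at the two ends of the path at B3LYP/def2-SVP//B3LYP-D3(BJ)/def2-SVP in the gas phase. The third level yields a reaction energy of 24.6 kcal/mol in electronic energy between the minima at the two ends of the path at M06-2X/def2-TZVP//B3LYP-D3(BJ)/def2-SVP in the gas phase. The fourth comes out with a reaction energy of 25.5 kcal/mol in electronic energy between the minima at the two ends of the path at ωB97M-V/def2-TZVP//B3LYP-D3(BJ)/def2-SVP in the gas phase.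

Now the shifts of the barrier against the starting level. I go through them one by one. In electronic energy in the gas phase, the change from B3LYP-D3(BJ)/def2-SVP to B3LYP/def2-SVP//B3LYP-D3(BJ)/def2-SVP moves the barrier, counted from the minimum at the reactant end of the path, by 0.7 kcal/mol, which counts as about the same. In electronic energy in the gas phase, the change from B3LYP-D3(BJ)/def2-SVP to M06-2X/def2-TZVP//B3LYP-D3(BJ)/def2-SVP raises the barrier, counted from the minimum at the reactant end of the path, by 2.7 kcal/mol. In electronic energy in the gas phase, the change from B3LYP-D3(BJ)/def2-SVP to ωB97M-V/def2-TZVP//B3LYP-D3(BJ)/def2-SVP raises the barrier, counted from the minimum at the reactant end of the path, by 1.5 kcal/mol.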